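`Fc1ccccc1/[CH:4]=[S+:8]/[O-:6].FC(F)(F)[C:5]#[CH:3]`

Look at the groups first, as you would on any scheme. In the sulfine, C4 carries one hydrogen and a benzene ring, and that ring has a fluorine on the carbon next to the point of attachment. C4 is doubly bonded to S8, and S8 is bonded to O6. As drawn, S8 has the formal plus charge and O6 the formal minus charge. In the alkyne, the triple bond runs between C5 and C3. C5 carries the trifluoromethyl group and C3 carries one hydrogen. The alkyne is terminal. Written out, the reaction is `Fc1ccccc1/[CH:4]=[S+:8]/[O-:6].FC(F)(F)[C:5]#[CH:3]>>Fc1ccccc1[C@H:4]1[S:8][O:6][CH:3]=[C:5]1C(F)(F)F`. The step drawn here, read from left to right, is a 1,3-dipolar cycloaddition of a sulfine (a thiocarbonyl oxide) to an alkyne.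

Now take the two sides apart, atom by atom. Every atom of both molecules turns up in the product, with nothing lost along the way. Two bonds form, C4-C5 and O6-C3. C4, the carbon with the aryl ring, ends up joined to C5, the carbon with the trifluoromethyl group. O6 ends up joined to C3, the carbon with the hydrogen. C4-S8 drops to a single bond. C5-C3 is a triple bond on the left of the arrow and a double bond on the right. S8 and O6 are joined by a single line on both sides, and the product is drawn with no formal charges.

What you get is a five-membered ring. Reading around it, the members are C4, S8, O6, C3 and C5. S8 now has two single bonds, one to C4 and one to O6. C3 keeps its hydrogen and sits between O6 and the ring double bond. The trifluoromethyl group stays on C5, so it ends up on the ring carbon beside the one with the aryl ring. C4 now has four different groups on it: its hydrogen, the aryl ring, S8 and C5. The product is drawn as one mirror-image form at that carbon. Between the two ends the path passes a saddle point, and there the reacting atoms C4, S8, O6, C3 and C5 form a ring of five atoms.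

Counted from the complex of the two partners, the energies are electronic, at B3LYP-D3(BJ)/def2-SVP in the gas phase; how far a bond has come is measured by the share made of its change in Wiberg bond order from end to end of the path. This step's barrier is 13.2 kcal/mol and its reaction energy -61.1 kcal/mol. The saddle point has C4-C5 at 2.34 Å (bond order 0.27) and O6-C3 at 2.03 Å (bond order 0.35). There the two forming bonds have come 28% of their way on the mean; in its class, 405 steps computed alike, the median is 30% and eight of ten lie between 28% and 31%: this step lies at the lower edge of that span, within a point of its end. These steps split at their median reaction energy, -57.5 kcal/mol: the more downhill half has its saddle points at a median of 29%, the other half at 30%: within a point of each other: in this class the two halves do not part; this step is of the more downhill half. Beside two other classes computed alike, from the most downhill on, each with its median reaction energy and the median of how far the bonds have come at its saddle points: this step's class, 405 steps: -57.5 kcal/mol, 30%; a 4 pi electrocyclic ring closure of a pentadienyl cation, 43 steps: -19.5 kcal/mol, 29%; a 1,5-shift of an acyl group between the two oxygens of an enol ester of a 1,3-dicarbonyl compound, 73 steps: +0.3 kcal/mol, 50%. Eight of ten or more of the steps of this step's class keep within 2 points of its median; allow for as much on a next step of the class. A basis as small as def2-SVP describes oxidised sulfur poorly. On the same geometries the more reliable ωB97M-V/def2-TZVP gives this step a barrier of 20.3 kcal/mol and a reaction energy of -53.4 kcal/mol. At ωB97M-V/def2-TZVP the median reaction energy for this step's class would be about -50 kcal/mol in place of -57.5 kcal/mol.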